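Start with which groups sit on the reacting atoms in `O=[S@@:8]1[O:5][CH2:1][CH:7]=[CH:4][C@@H:6]1c1ccoc1>>O=[S:8]=[O:5].c1cc(/[CH:6]=[CH:4]\[CH:7]=[CH2:1])co1`. As drawn, from left to right, this step is a retro-hetero-Diels-Alder loss of sulfur dioxide from a sultine to a diene. On the left stands one molecule, a six-membered ring running S8, O5, C1, C7, C4, C6 and closed by the bond from C6 back to S8. What does C6 carry? A hydrogen and a furan ring, bonded through a furan carbon that has no bond to the furan oxygen. S8 carries a doubly bonded oxygen outside the ring, besides its single bonds to O5 and C6. C1 is a methylene group bonded to O5, and C7 and C4 are the two carbons of the ring's double bond, each with one hydrogen. C6 and S8 are both drawn as stereocentres. On the right stand two molecules. One is sulfur dioxide, with S8 doubly bonded to O5 and to the other oxygen. The other is a diene bearing the furan ring on C6, with a methylene end at C1. Which bonds are gone? C6-S8 breaks and C1-O5 breaks. Which are new? Between the labelled atoms, none: each pair bonded on the right is already bonded on the left. C6-C4, C7-C1 and O5-S8 each rise to a double bond, while C4-C7 drops to a single bond. Across C6-C4 the furan ring and C7 are drawn cis. One set of geometries, optimised at B3LYP-D3(BJ)/def2-SVP, serves both levels; the comparison is of electronic energies in the gas phase; a reaction energy is the difference between the separate, relaxed molecules of the two sides. For this step the calculation gives a reaction energy of 13.1 kcal/mol at B3LYP-D3(BJ)/def2-SVP and of 7.9 kcal/mol at ωB97M-V/def2-TZVP: a shift of -5.2 kcal/mol. Among the 326 steps counted for this class, the shift has a median of -5.8 kcal/mol, eight of ten from -6.9 kcal/mol to -4.1 kcal/mol; this step is among those counted and lies inside that span. Given a further step of the class, its reaction energy at B3LYP-D3(BJ)/def2-SVP less 5.8 kcal/mol stands for the one at ωB97M-V/def2-TZVP, give or take 1.7 kcal/mol, as far as that span reaches from the median; that margin is on the change of level alone. Applied to this step, the rule turns 13.1 kcal/mol into 7.3 kcal/mol (less 5.8 kcal/mol), where ωB97M-V/def2-TZVP gives 7.9 kcal/mol, 0.6 kcal/mol away, inside the margin.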